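Put this step on your board: `COC(=O)C[N+:8](=[CH2:3])[O-:9].CO/[CH:1]=[CH:5]/C#N>>COC(=O)C[N:8]1[CH2:3][C@H:1](OC)[C@@H:5](C#N)[O:9]1`. The forecaster thought of one thing at once: O9 should be the nucleophilic end, and C5, the carbon with the cyano group, should be the electrophilic end, but it was mistaken about C5, since the electrophilic end of this alkene is C1. Before we follow that thought, what are you looking at? The step drawn here, read from left to right, is a 1,3-dipolar cycloaddition of a nitrone to an alkene. Partner A is `[CH2:3]=[N+:8]([O-:9])CC(=O)OC`, which bears C3, N8 and O9, and partner B is `CO/[CH:1]=[CH:5]/C#N`, which bears C1 and C5.

Read the drawing with me. In partner A, N8 carries a positive formal charge and the methylene with the ester group. C3 is the methylene end, and O9 is the oxygen with the negative formal charge. In partner B, C1 carries the methoxy group and C5 carries the cyano group. Which bonds must form? C3-C1 forms and O9-C5 forms. C3-N8 drops to a single bond, and so does C1-C5. The product has a ring of five atoms: N8, C3, C1, C5 and O9.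

Now back to the forecaster. It reasoned that O9-C5 would be the more developed of the two new bonds at the transition state. The forecaster mistook the methoxy-bearing C1 for the more electron-rich carbon, which in this alkene is C5, and so judged that C3-C1 should trail. What would that do to the lengths? Still mistaking C5 for the electrophilic end, the forecaster reasoned that a strongly withdrawing cyano group on C5 would draw O9-C5 short, and it expected C3-C1 to stay the longer of the two. And the barrier? The forecaster argued that the push-pull alkene and the unsubstituted nitrone carbon would keep the barrier from being higher. The forecaster concluded that the transition state would be early because both bonds would still be long and the ring would be far from formed.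

Now leave the forecast and go to the saddle point itself. The optimised structure has C3-C1 at 1.97 Å at the transition state. The forecast of 2.30 Å for C3-C1 proved 0.33 Å too long. Turn to the oxygen end, and you find O9-C5 at 2.19 Å. The forecast of 2.00 Å for O9-C5 proved 0.19 Å too short. How much distance is left to cover? The path ends with C3-C1 at 1.56 Å at the product end of the path and O9-C5 at 1.43 Å.

Lengths are one ruler; bond orders are another. The charges are IAO charges and the bond orders are of Wiberg's kind, in the IAO basis, at B3LYP-D3(BJ)/def2-SVP. The two bonds under construction show C3-C1 with a bond order of 0.52 at the transition state and O9-C5 with a bond order of 0.31. Beside them stand C3-N8 with a bond order of 1.27, C1-C5 with a bond order of 1.31 and N8-O9 with a bond order of 1.26. How far has each new bond come? C3-C1 has made 54% of its change in bond order, and O9-C5 has made 32% of its change in bond order. The blind forecast that O9-C5 would be the more developed of the two new bonds does not hold. The two forming bonds have made 43% of their change in bond order on average, and the calculation records a synchronicity of 0.75 at the transition state. Where does that place the saddle point on the path? The blind forecast that the transition state would be early does not hold: the transition state is central. Along the path the bonds change in one stage.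

What about the electrons? Compare a charge of -0.52 e on O9 at the reactant end of the path with a charge of -0.39 e on O9 at the transition state. At the other end of that new bond, compare a charge of -0.31 e on C5 at the reactant end of the path with a charge of -0.20 e on C5 at the transition state. Across the whole pair, partner A has given up 0.05 e of charge at the transition state, and partner B has taken up 0.05 e of charge at the transition state. Look at the orbitals next: partner A brings the HOMO of partner A at -6.1 eV at B3LYP-D3(BJ)/def2-SVP, and partner B brings the LUMO of partner B at -1.0 eV at B3LYP-D3(BJ)/def2-SVP. The gap from the HOMO of partner A to the LUMO of partner B at B3LYP-D3(BJ)/def2-SVP, 5.1 eV, is smaller than the gap from the HOMO of partner B to the LUMO of partner A at B3LYP-D3(BJ)/def2-SVP, 6.3 eV.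

Now the energies. Energies are given in electronic energy at ωB97M-V/def2-TZVP//B3LYP-D3(BJ)/def2-SVP in the gas phase and a barrier is counted from the complex of the two partners, unless something else is named. The step as drawn comes with a -15.1 kcal/mol reaction energy between the minima at the two ends of the path, in electronic energy at ωB97M-V/def2-TZVP//B3LYP-D3(BJ)/def2-SVP in the gas phase. What does it cost to bend the two partners into shape? The electronic distortion energy of partner B at B3LYP-D3(BJ)/def2-SVP in the gas phase, 14.6 kcal/mol, is smaller than that of partner A, 19.4 kcal/mol. Against that cost stands an electronic interaction energy of -26.4 kcal/mol between the two distorted partners at the transition state at B3LYP-D3(BJ)/def2-SVP in the gas phase. The 19.4 kcal/mol of electronic energy to distort partner A, the 14.6 kcal/mol of electronic energy to distort partner B and the electronic interaction energy of -26.4 kcal/mol between them add up to the barrier of 7.6 kcal/mol in electronic energy above the separated molecules at B3LYP-D3(BJ)/def2-SVP in the gas phase. And how high is the climb from the complex? The saddle point stands at a barrier of 25.1 kcal/mol above the complex of the two partners, in electronic energy at ωB97M-V/def2-TZVP//B3LYP-D3(BJ)/def2-SVP in the gas phase. The blind forecast of 14.0 kcal/mol for the barrier in electronic energy above the complex of the two partners at ωB97M-V/def2-TZVP//B3LYP-D3(BJ)/def2-SVP in the gas phase proved 11.1 kcal/mol too low.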